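The bonds to be made and broken can be read off the step as drawn, `[CH:5]#[N+:7][NH-:8].CC(C)[C:3]1=[CH:6]CCC1>>CC(C)[C@@:3]12CCC[C@@H:6]1[NH:8][N:7]=[CH:5]2`. Two bonds form, C5-C3 and N8-C6, and no atom loses a neighbour. C3-C6 drops to a single bond, and C5-N7, drawn as a triple bond, drops to a double bond. N7 carries a formal positive charge and N8 a formal negative charge on the left; on the right, both are neutral. C3 bears the isopropyl group and ends up with four carbon neighbours. C5, C3, C6, N8 and N7 make up a new five-membered ring in the product, and it shares C3-C6 with the carbocycle. The step drawn here, read from left to right, is a 1,3-dipolar cycloaddition of a nitrile imine to an alkene. At the saddle point, the reacting atoms form a ring of five atoms.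

The saddle point and the minima on both sides were optimised at B3LYP-D3(BJ)/def2-SVP, and every other level is a single point on those geometries. How high is the barrier at each level, what does the step release, and how far does each barrier lie from that of the geometry's own level?

The setting, unless another is named: electronic energy, B3LYP-D3(BJ)/def2-SVP, the gas phase, with a barrier measured from the separated molecules. The level of the geometry places the saddle point at a 5.5 kcal/mol barrier above the separated molecules, in electronic energy at B3LYP-D3(BJ)/def2-SVP in the gas phase. With the dispersion term left out, the calculation gives a 13.9 kcal/mol barrier above the separated molecules, in electronic energy at B3LYP/def2-SVP//B3LYP-D3(BJ)/def2-SVP in the gas phase. A second basis set, dispersion term included, brings a 4.3 kcal/mol barrier above the separated molecules, in electronic energy at B3LYP-D3(BJ)/6-31G(d)//B3LYP-D3(BJ)/def2-SVP in the gas phase. A further functional comes with two basis sets of its own. The first of these yields a 7.6 kcal/mol barrier above the separated molecules, in electronic energy at M06-2X/6-311+G(d,p)//B3LYP-D3(BJ)/def2-SVP in the gas phase. The second yields a 10.6 kcal/mol barrier above the separated molecules, in electronic energy at M06-2X/def2-TZVP//B3LYP-D3(BJ)/def2-SVP in the gas phase. A third functional closes the series with a 5.3 kcal/mol barrier above the separated molecules, in electronic energy at PBE0-D3(BJ)/def2-SVP//B3LYP-D3(BJ)/def2-SVP in the gas phase.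

Now the two ends of the step, taken in the same order of levels. The geometry's own level yields a reaction energy that comes to -62.9 kcal/mol between the separate, relaxed molecules of the two sides, in electronic energy at B3LYP-D3(BJ)/def2-SVP in the gas phase, and the level with the dispersion term left out yields a reaction energy that comes to -54.3 kcal/mol between the separate, relaxed molecules of the two sides, in electronic energy at B3LYP/def2-SVP//B3LYP-D3(BJ)/def2-SVP in the gas phase. The second basis set brings a reaction energy that comes to -64.2 kcal/mol between the separate, relaxed molecules of the two sides, in electronic energy at B3LYP-D3(BJ)/6-31G(d)//B3LYP-D3(BJ)/def2-SVP in the gas phase. The further functional yields a reaction energy that comes to -68.5 kcal/mol between the separate, relaxed molecules of the two sides, in electronic energy at M06-2X/6-311+G(d,p)//B3LYP-D3(BJ)/def2-SVP in the gas phase and a reaction energy that comes to -64.6 kcal/mol between the separate, relaxed molecules of the two sides, in electronic energy at M06-2X/def2-TZVP//B3LYP-D3(BJ)/def2-SVP in the gas phase. The third functional yields a reaction energy that comes to -71.7 kcal/mol between the separate, relaxed molecules of the two sides, in electronic energy at PBE0-D3(BJ)/def2-SVP//B3LYP-D3(BJ)/def2-SVP in the gas phase.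

What separates each barrier from the one at the geometry's own level? On the dispersion term, at B3LYP-D3(BJ)/def2-SVP, in electronic energy, the D3(BJ) dispersion term lowers the barrier, counted from the separated molecules, by 8.4 kcal/mol. For the second basis set, from B3LYP-D3(BJ)/def2-SVP to B3LYP-D3(BJ)/6-31G(d)//B3LYP-D3(BJ)/def2-SVP the barrier, counted from the separated molecules, falls by 1.2 kcal/mol; both barriers are in electronic energy in the gas phase. For the further functional with its first basis set, from B3LYP-D3(BJ)/def2-SVP to M06-2X/6-311+G(d,p)//B3LYP-D3(BJ)/def2-SVP the barrier, counted from the separated molecules, rises by 2.1 kcal/mol; both barriers are in electronic energy in the gas phase. With its second basis set, from B3LYP-D3(BJ)/def2-SVP to M06-2X/def2-TZVP//B3LYP-D3(BJ)/def2-SVP the barrier, counted from the separated molecules, rises by 5.1 kcal/mol; both barriers are in electronic energy in the gas phase. For the third functional, from B3LYP-D3(BJ)/def2-SVP to PBE0-D3(BJ)/def2-SVP//B3LYP-D3(BJ)/def2-SVP the barrier, counted from the separated molecules, moves by 0.2 kcal/mol: the two values count as about the same; both barriers are in electronic energy in the gas phase.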